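How far along its path does the saddle point of this step lie, and where does that stand among the steps of its class?

As drawn, `C[c:3]1[n:1][cH:5][cH:8][n:4][n:11]1.C1CC([CH:10]=[CH2:2])C1>>C[C@:3]12[N:1]=[CH:5][C@H:8]([N:4]=[N:11]1)[CH2:2][C@@H:10]2C1CCC1`, a methyl group sits on C3 and a cyclobutyl group on C10, and these are the only carbon groups on the reacting atoms. The step drawn here, read from left to right, is a Diels-Alder reaction of an azine with an alkene.

The azine, `Cc1nccnn1`, is a six-membered ring of three nitrogen and three carbon atoms, and its one substituent is the methyl group. The alkene, `C=CC1CCC1`, has a terminal double bond with a cyclobutyl group on its inner carbon.

Going round the azine, C3 is bonded to N1 and N11, N11 to N4, N4 to C8, C8 to C5, and C5 to N1. C3 carries the methyl group and no hydrogen, and both of its neighbours in the ring are nitrogen atoms. C8 carries one hydrogen, with N4 on one side and C5 on the other. C3 and C8 stand opposite each other in the ring. N1 stands next to C3 and C5 next to C8, and neither takes up a new bond. In the alkene, C10 carries the cyclobutyl group and one hydrogen, and C2 is a methylene end with two hydrogens.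

Two bonds form. C3-C10 joins the ring carbon with the methyl group to the alkene carbon with the cyclobutyl group. C8-C2 joins the ring carbon with the hydrogen to the methylene end. No bond breaks as drawn. C10-C2 drops to a single bond. C3-N11, N4-C8, C3-N1 and C5-C8 each drop to a single bond. N11-N4 rises to a double bond, and N1-C5 rises to a double bond. None of the bonds within the cyclobutyl or methyl group changes.

The product, `C[C@@:3]12[N:1]=[CH:5][C@@H:8]([CH2:2][C@@H:10]1C1CCC1)[N:4]=[N:11]2`, is bicyclic. C3 and C8 are its bridgeheads, joined by three bridges of two atoms each: N1 with C5, N11 with N4, and C10 with C2. In it, C3 bears the methyl group and is bonded to N1, N11 and C10, while C8 bears its hydrogen and is bonded to C5, N4 and C2. The methyl group on C3 and the cyclobutyl group on C10 now stand on neighbouring carbons. All atoms of both reactants stay in the product, and C3, C8 and C10 carry stereo marks as drawn.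

At B3LYP-D3(BJ)/def2-SVP in the gas phase: electronic energies, counted from the complex of the two partners; a bond's progress is the share made of its change in Wiberg bond order between the path's two ends. This step's barrier is 23.8 kcal/mol and its reaction energy -8.0 kcal/mol. The saddle point in numbers: C3-C10 2.24 Å (bond order 0.35) and C8-C2 2.05 Å (bond order 0.45). 43%: so far, on the mean, the two forming bonds have come at the saddle point; over 210 steps of the class, computed alike, the median is 42%, and the middle eight tenths run from 39% to 44%: this step lies at the upper edge of that span, within a point of its end. Halved at the median of their reaction energies, -7.0 kcal/mol, these steps show a median of 41% at the saddle points of the more downhill half and of 43% in the other half: in this class the bonds have come less far at the saddle points of the more downhill steps; this step is of the more downhill half. Over 87 classes computed alike the classes' saddle points lie at a median of 27% in the most downhill third of the classes, by their median reaction energies (-107.9 kcal/mol to -31.5 kcal/mol), of 39% in the middle third and of 51% in the third at the uphill end (-9.5 kcal/mol to +39.7 kcal/mol); this step's class, at -7.0 kcal/mol, stands in the last third; for related steps textbooks know this direction, the more downhill the earlier the saddle point, as the Hammond postulate. Eight of ten or more of the steps of this step's class keep within 3 points of its median; allow for as much on a next step of the class; less far the more downhill that next step is. B3LYP-D3(BJ)/def2-SVP puts this step's reaction energy too high: on the same geometries ωB97M-V/def2-TZVP gives -13.8 kcal/mol. At ωB97M-V/def2-TZVP the median reaction energy for this step's class would be about -13 kcal/mol in place of -7.0 kcal/mol.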